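A: How high is the barrier here?

B: Start with the drawing: `C[C:6](=O)/[C:5](=N/Nc1ccc2c(=O)cc(-c3ccccc3)oc2c1)[N:9]1[CH2:1][CH2:2][N:8]([CH2:4]c2ccccc2)[CH2:3][CH2:7]1`. The moving part is the ring C7-C3-N8-C2-C1-N9. N9 carries C5, the hydrazone carbon, which also holds the acetyl group through C6, and N8 carries C4, the benzyl group. At the far end of the hydrazone sits a chromone bearing a phenyl ring. What happens here is a piperazine ring moving out of its chair. C4 on N8 is axial in the starting chair. The neural network potential OrbMol v2 produced both energies and geometries.

A: Tell me what the blind forecast made of this.

B: The forecaster pictured the ring atoms passing through a half-chair-like crest, with torsions along part of the ring approaching eclipsing. The forecaster judged that piperazine would resemble cyclohexane but cost somewhat less, as its nitrogens carry lone pairs instead of hydrogens and its carbon-nitrogen bonds twist more easily. The start was taken to be something other than the best chair, with the benzyl group C4 suffering gauche contacts with the axial hydrogens on C1 and C7, and leaving the chair was thought to release part of that strain. The forecaster reasoned that partial conjugation with the carbon-nitrogen double bond at C5 flattened N9 and eased the passage, though the bulky C5 group might rub against hydrogens on C1 and C7 in the twist form and give a little energy back. The chromone and phenyl parts were dismissed as spectators. The forecaster concluded that barrier and end energy would both fall below those of the unsubstituted ring.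

A: Where does the path end?

B: The ring begins as a chair and finishes as a twist-boat. The potential approximates ωB97M-V with def2-TZVPD. A chair with an axial group need not be the lower of the ring's two chairs. The measure is gas-phase electronic energy, from the first minimum. The ring pays a climb of 6.2 kcal/mol to the saddle point. The barrier belongs to a single starting conformer.

A: How did the forecast do on those energies?

B: The guess for the barrier, 8.5 kcal/mol, lay 2.3 kcal/mol too high. The twist-boat pays 3.6 kcal/mol for the reverse step. The end lies 2.6 kcal/mol above the start. For the end minus the start the forecast was 3.5 kcal/mol, 0.9 kcal/mol too high.

A: Does anything else move along the path?

B: C5-N9 turns as well on the way. The twist about C5-N9 (zero when flat) measures about 65° at the top of the barrier. In the chair the total of the bond angles around N9 is about 355°, at the top of the barrier 353°, in the twist-boat about 345°.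

A: And what lies beyond the twist-boat?

B: This is the first leg of a ring inversion; the way on to the other chair was not computed.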